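`C[N-:1][N+:6]#[C:9]c1ccc(F)cc1.COC[C:3]#[CH:7]>>COC[c:3]1[c:9](-c2ccc(F)cc2)[n:6][n:1](C)[cH:7]1`

`C[N-:1][N+:6]#[C:9]c1ccc(F)cc1.c1csc([C:3]#[CH:7])c1>>C[n:1]1[n:6][c:9](-c2ccc(F)cc2)[c:3](-c2cccs2)[cH:7]1`

Taken from left to right as drawn, each of the two reactions is a 1,3-dipolar cycloaddition of a nitrile imine to an alkyne.

One swap separates the two reactions: the group on C3 is a methoxymethyl group in the methoxymethyl member and a 2-thienyl group in the 2-thienyl member. Note to self, the left-hand side of each holds two molecules. One is the nitrile imine: a methyl group on N1, N1 bonded to N6, N6 triple-bonded to C9, and a fluorophenyl group on C9. N1 carries the formal negative charge, N6 the formal positive one. The other molecule is a terminal alkyne, with C3 triple-bonded to C7 and a hydrogen on C7. The right-hand side of each holds one molecule: a five-membered ring running C3, C9, N6, N1, C7 and back to C3, with no formal charges. New on the right are C9-C3 and N1-C7, the two bonds that join the two molecules. No drawn bond breaks outright. C9-N6 and C3-C7 are triple bonds on the left-hand side and ring bonds on the right-hand side. Now the group itself. In the methoxymethyl member it is joined to C3 through its methylene carbon, with the oxygen on that carbon. In the 2-thienyl member it is joined through a ring carbon next to the sulfur. On the left-hand side it sits on an alkyne carbon. On the right-hand side it sits on a ring carbon, with C9 and C7 as ring neighbours. On both sides that carbon is C3, an atom whose bonds change.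

Both reaction energies are defined alike: the difference between the separate, relaxed molecules of the two sides, with the left-hand side subtracted; lower means further towards the negative; at 1.0 kcal/mol or less apart, two reaction energies are too close to call; the same structures, those optimised in the gas phase, are used in both media; neither the kind of energy nor the level changes: each number is an electronic reaction energy at B3LYP-D3(BJ)/def2-SVP.

In the gas phase, -115.1 kcal/mol is computed as the reaction energy of the methoxymethyl member, -110.6 kcal/mol as that of the 2-thienyl member: a difference of 4.5 kcal/mol, and the methoxymethyl member lies lower.

The methoxymethyl member's reaction energy in a conductor-like polarizable continuum model of acetonitrile amounts to -113.9 kcal/mol, the 2-thienyl member's to -109.5 kcal/mol, so that the methoxymethyl member lies 4.4 kcal/mol lower.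

On paper, the 2-thienyl member's reaction forwards and the methoxymethyl member's backwards add up to an exchange, whose energy is the 2-thienyl member's reaction energy less the methoxymethyl member's.

From the gas phase to the conductor-like model of acetonitrile, +1.2 kcal/mol is the shift of the methoxymethyl member's reaction energy and +1.1 kcal/mol that of the 2-thienyl member's; the difference reads +4.5 kcal/mol in the gas phase and +4.4 kcal/mol in the conductor-like model of acetonitrile and so changes by 0.1 kcal/mol.

Within the class (190 counted pairs from 199 reactions), the median sizes are 1.4 kcal/mol for the shift of a reaction energy and 0.6 kcal/mol for the change of a difference; in eight pairs out of ten the change stays at 1.3 kcal/mol or less; a lower member is named in the gas phase in 136 pairs; in the conductor-like model of acetonitrile that member stays lower in 119, gives way in none, and the call is too close in 17; the pairs counted for the class include this pair.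

For a pair of the class that was not counted, the difference in the gas phase serves as the estimate in the conductor-like model of acetonitrile, to within 1.3 kcal/mol eight times out of ten; the ranking is kept in 119 of 136 ranked pairs; single reaction energies are shifted at least twice as much, 1.4 kcal/mol against 0.6 kcal/mol in the median; the 1.3 kcal/mol reflects how the differences scatter, not how accurate the continuum model is.

In this pair the difference changes by 0.1 kcal/mol, within the rule's 1.3 kcal/mol; the ranking is the same both times: the methoxymethyl member lies lower in the gas phase and in the conductor-like model of acetonitrile.

How often such an estimate holds was counted on some computed cases of the class; for further cases it may hold less often.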